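I start with what is drawn. The reactant is `CO[C@@H:8]([CH:4]=[CH2:3])[O:5][C:1](N(C)C)=[CH2:2]`. C8 carries a methoxy group, the vinyl group made of C4 and C3, and O5. O5 is bonded on to C1. C1 carries a dimethylamino group and a terminal methylene, C2. Six atoms in a row, then: C2, C1, O5, C8, C4, C3.

Now the product, `CO/[CH:8]=[CH:4]/[CH2:3][CH2:2][C:1](N(C)C)=[O:5]`. C2-C3 forms. O5-C8 breaks. C1-O5 rises to a double bond, and C1 ends as the carbonyl carbon of a dimethylamide group. C8-C4 rises to a double bond, with the methoxy group still on C8. C2-C1 drops to a single bond. C4-C3 drops to a single bond. At the transition state the reacting atoms form a ring of six atoms, a chair.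

That settles what happens. What is open is the height. How high is the saddle point above the reactant? And which number do I mean when I say "the barrier"?

I fix a convention before I quote anything: unless something else is named, an energy here is an electronic energy at ωB97M-V/def2-TZVP on geometries from B3LYP-D3(BJ)/def2-SVP in the gas phase, and a barrier is counted from the reactant at its lowest located minimum. For this chair the calculation finds a barrier of 22.7 kcal/mol in electronic energy above the reactant at its lowest located minimum at ωB97M-V/def2-TZVP//B3LYP-D3(BJ)/def2-SVP in the gas phase.

That is the bare number. What does zero-point energy do to it? The next entry is a barrier of 22.0 kcal/mol in electronic energy with zero-point energy above the reactant at its lowest located minimum at ωB97M-V/def2-TZVP//B3LYP-D3(BJ)/def2-SVP in the gas phase.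

I move one kind further. The enthalpy of activation is the difference in enthalpy between the transition state and the reactant. For this saddle point I note a barrier of 21.5 kcal/mol in enthalpy above the reactant at its lowest located minimum at ωB97M-V/def2-TZVP//B3LYP-D3(BJ)/def2-SVP in the gas phase.

Then free energy, with every vibration taken as harmonic. The computed result is a barrier of 23.5 kcal/mol in free energy (harmonic, 1 atm) above the reactant at its lowest located minimum at ωB97M-V/def2-TZVP//B3LYP-D3(BJ)/def2-SVP in the gas phase.

What if the low modes are handled differently? With that treatment, going from electronic energy to free energy (low modes after Grimme, 1 atm) at B3LYP-D3(BJ)/def2-SVP in the gas phase moves the barrier, counted from the reactant at its lowest located minimum, by 0.1 kcal/mol, which counts as about the same.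

One thing is left, the standard state. How does the harmonic free energy barrier look there? For this same saddle point I write down a barrier of 23.5 kcal/mol in free energy (harmonic, 1 M) above the reactant at its lowest located minimum at ωB97M-V/def2-TZVP//B3LYP-D3(BJ)/def2-SVP in the gas phase.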